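Student: How does carbon monoxide leave this bridged ketone, and what does the step cost?

Tutor: How far have the two bonds to the carbonyl carbon stretched by the time the molecule reaches its saddle point? Start with the drawing: `Br[C:9]1=[C:1](c2ccccc2)[C@H:2]2CC[C@@H:6]1[C:7]2=[O:4]>>[O+:4]#[C-:7].Br[C:9]1=[CH:6]CC[CH:2]=[C:1]1c1ccccc1`. The reactant holds a six-membered carbon ring with one double bond, and that double bond carries a bromine at one end and a phenyl group at the other. In the labels, C9 bears the bromine and C1 bears the phenyl group. The carbonyl carbon C7 carries O4 and bridges C2 and C6. Bonds C6-C7 and C2-C7 break, and no bond is drawn as forming. As drawn, from left to right, this step is a cheletropic loss of carbon monoxide from a cyclic ketone to a diene. In the drawn product, C6-C9 rises to a double bond, C1-C2 rises to a double bond, C7-O4 rises to a triple bond, and C9-C1 drops to a single bond.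

Now take the two breaking bonds. The optimised reactant has C6-C7 measuring 1.55 Å at the reactant end of the path and C2-C7 measuring 1.54 Å. At the saddle point, the calculation finds lengths of 2.14 Å for C6-C7 and 2.06 Å for C2-C7 at the transition state.

To go beyond lengths, we need a measure of bonding. By bond order is meant the Wiberg bond order in the IAO basis, by charge the IAO charge, at B3LYP-D3(BJ)/def2-SVP. How far has each breaking bond come? The structure has C6-C7 with a bond order of 0.37 at the transition state and C2-C7 with a bond order of 0.41. C6-C7 has made 59% of its change in bond order, and C2-C7 has made 55% of its change in bond order. At the transition state, C6-C7 and C2-C7 are about equally far along, with a synchronicity of 0.96 at the transition state.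

What of the ring bonds that change in the drawing? Here we meet C6-C9 with a bond order of 1.40 at the transition state, C1-C2 with a bond order of 1.33 and C9-C1 with a bond order of 1.34. The departing fragment has C7-O4 with a bond order of 2.23. And what happens to the charge on its carbon? The calculation places a charge of 0.40 e on C7 at the reactant end of the path and a charge of 0.19 e on C7 at the transition state.

Where between reactant and products does this structure lie? The saddle point is central, and along the path the bonds change in one stage.

That leaves the energy, your second question. The setting, unless another is named: electronic energy, ωB97M-V/def2-TZVP//B3LYP-D3(BJ)/def2-SVP, the gas phase, with a barrier measured from the reactant at its lowest located minimum. How high is the climb? The calculation gives a 38.9 kcal/mol barrier in electronic energy above the reactant at its lowest located minimum at ωB97M-V/def2-TZVP//B3LYP-D3(BJ)/def2-SVP in the gas phase. And where does the step end? It closes with a reaction energy that comes to 9.6 kcal/mol in electronic energy between the separate, relaxed molecules of the two sides at ωB97M-V/def2-TZVP//B3LYP-D3(BJ)/def2-SVP in the gas phase.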